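Study note on one step, drawn as `C=[CH:7][N:9](C)C.N/[N:2]=[CH:6]/N>>C=[CH:7][CH:6](N)[N:2](N)[N:9](C)C`.

The forecaster thought that this step demanded something C7 would rather not do. First the drawing. C7 carries N9 with its two methyl groups and is joined to a methylene end. C6 is double-bonded to N2, and each of these two atoms bears an amino group. Two bonds form, C7-C6 and N9-N2. N9-C7 breaks, and C6-N2 drops to a single bond. The reacting atoms make a ring of four atoms at the transition state.

The forecaster reasoned that breaking N9-C7 would cost a great deal because conjugation of the nitrogen lone pair with the vinyl group should strengthen that bond. It reasoned that the new N9-N2 bond would be intrinsically weak. The forecaster thought that lone pairs along the chain of three nitrogens would repel one another. The forecaster judged that C6 would be a poor site for attack by carbon. The product should therefore lie well above the reactants, and the forecaster concluded that the transition state should be late. That saddle point should look much like the product, with N9-C7 largely broken and N9-N2 close to its final length. Both partial bonds at N9 were expected to be stretched, with N9-C7 the longer of the two. The forecaster reasoned that the lost conjugation, the weak new bond and the four-membered cyclic arrangement would all add to the barrier.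

Now to the calculation. Partner A is `C=[CH:7][N:9](C)C`, which bears C7 and N9, and partner B is `N/[CH:6]=[N:2]/N`, which bears N2 and C6. The path has a single stage, with a single imaginary frequency of 575i cm-1.

How high is the climb? What follows is electronic energy at B3LYP-D3(BJ)/def2-SVP in the gas phase wherever nothing else is named, with each barrier counted from the complex of the two partners. One estimate of the climb is an 84.9 kcal/mol barrier in electronic energy above the complex of the two partners at M06-2X/def2-TZVP//B3LYP-D3(BJ)/def2-SVP in the gas phase. A second estimate is an 82.9 kcal/mol barrier in electronic energy above the complex of the two partners at ωB97M-V/def2-TZVP//B3LYP-D3(BJ)/def2-SVP in the gas phase. The reference figure for these notes is a 79.5 kcal/mol barrier in electronic energy above the complex of the two partners at B3LYP-D3(BJ)/def2-SVP in the gas phase. The blind forecast of 47.0 kcal/mol for the barrier in electronic energy above the complex of the two partners at B3LYP-D3(BJ)/def2-SVP in the gas phase came out 32.5 kcal/mol too low. For the balance of the whole step there is a reaction energy in electronic energy between the minima at the two ends of the path at B3LYP-D3(BJ)/def2-SVP in the gas phase that comes to 23.9 kcal/mol.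

What does bending the two molecules cost? The electronic distortion energy of partner A at B3LYP-D3(BJ)/def2-SVP in the gas phase, 59.3 kcal/mol, is larger than that of partner B, 43.6 kcal/mol. The counterweight is an electronic interaction energy of -31.2 kcal/mol between the two distorted partners at the transition state at B3LYP-D3(BJ)/def2-SVP in the gas phase.

Next, the geometry, one bond at a time. For the new nitrogen-nitrogen bond the calculation has N9-N2 at 1.40 Å at the product end of the path and N9-N2 at 1.91 Å at the transition state. The forecast of 1.95 Å for N9-N2 came out 0.04 Å too long, which counts as a hit. For the carbon-nitrogen bond that breaks, the optimised structures show N9-C7 at 1.39 Å at the reactant end of the path and N9-C7 at 1.63 Å at the transition state. The forecast of 2.05 Å for N9-C7 came out 0.42 Å too long. The carbon-carbon bond comes with C7-C6 at 1.60 Å and C7-C6 at 1.52 Å at the product end of the path.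

Frontier orbitals next. The gap from the HOMO of partner A to the LUMO of partner B at B3LYP-D3(BJ)/def2-SVP, 6.2 eV, and the gap from the HOMO of partner B to the LUMO of partner A at B3LYP-D3(BJ)/def2-SVP, 6.3 eV, are about the same.

Which way does charge move, and how far has each bond come? By bond order is meant the Wiberg bond order in the IAO basis, by charge the IAO charge. Partner B has given up 0.13 e of charge at the transition state, and partner A has taken up 0.13 e of charge at the transition state. On the nitrogen that takes the new bond, the values are N2 with a charge of -0.26 e at the reactant end of the path and N2 with a charge of -0.12 e at the transition state.

The motion across the saddle is worth a line of its own. N9-N2 makes up 49% of the stretching of the three forming and breaking bonds in the imaginary mode, and N9-C7 makes up 46% of the stretching of the three forming and breaking bonds in the imaginary mode. Then the bond orders, bond by bond. C7-C6 has covered 87% of the way to its product bond order at the transition state, N9-N2 has covered 53% of the way to its product bond order, and N9-C7 has covered 38% of the way to its product bond order. Along the path C7-C6 changes before N9-N2, and along the path C7-C6 changes before N9-C7. The calculation also assigns a synchronicity of 0.77 at the transition state. The three forming and breaking bonds have made 59% of their change in bond order on average at the transition state. The blind forecast that the transition state would be late does not hold: the saddle point is central.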